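The two molecules are `Br[C:3]([CH:2]=[CH2:1])=[CH2:7]` and `c1csc([CH:6]=[O:9])c1`. In the four-carbon chain, C3 carries the bromine and is joined to the methylene end C7 and to C2, which in turn is joined to the methylene end C1. In the aldehyde, C6 is bonded to O9, to one hydrogen and to a ring carbon of the thiophene next to sulfur. The product `Br[C:3]1=[CH:2][CH2:1][C@H:6](c2cccs2)[O:9][CH2:7]1` contains a six-membered ring with one oxygen. To reach it, C1-C6 forms and C7-O9 forms. C2-C3 rises to a double bond. C1-C2 drops to a single bond, C3-C7 drops to a single bond, and C6-O9 drops to a single bond. At the transition state the reacting atoms form a ring of six atoms, and the path treated is the endo one.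

The forecaster reasoned that an aldehyde without an acid activator should be a reluctant partner for the carbon chain. It reasoned that the thienyl group conjugated with the carbonyl should stabilise the aldehyde and should take away some electrophilicity at C6. The bromine on C3 was expected to perturb the chain only mildly. On the energy of reaction, the forecaster argued that a strong carbonyl double bond would be consumed and that the conjugation with the thiophene would be lost. The release of energy was therefore expected to be smaller than for an all-carbon ring closure.

An energy needs a convention: the level is ωB97M-V/def2-TZVP//B3LYP-D3(BJ)/def2-SVP in the gas phase and the energies are given in electronic energy, unless something else is named; a barrier is counted from the separated molecules. For the climb to the saddle point the calculation gives a barrier in electronic energy above the separated molecules at ωB97M-V/def2-TZVP//B3LYP-D3(BJ)/def2-SVP in the gas phase that comes to 27.9 kcal/mol. The blind forecast of 29.0 kcal/mol for the barrier in electronic energy above the separated molecules at ωB97M-V/def2-TZVP//B3LYP-D3(BJ)/def2-SVP in the gas phase lies 1.1 kcal/mol over the calculated value and counts as a hit. Across the whole step the computed balance is a reaction energy of -23.3 kcal/mol in electronic energy between the separate, relaxed molecules of the two sides at ωB97M-V/def2-TZVP//B3LYP-D3(BJ)/def2-SVP in the gas phase. As to that quantity, the blind forecast of -16.0 kcal/mol for the reaction energy in electronic energy between the separate, relaxed molecules of the two sides at ωB97M-V/def2-TZVP//B3LYP-D3(BJ)/def2-SVP in the gas phase lies 7.3 kcal/mol over the calculated value.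

The same saddle point carries other numbers as well. The two molecules can meet in a complex, and with that starting point the result is a barrier in electronic energy above the complex of the two partners at ωB97M-V/def2-TZVP//B3LYP-D3(BJ)/def2-SVP in the gas phase that comes to 30.1 kcal/mol. At the level of the geometries themselves, counted from the complex of the two partners the barrier in electronic energy at B3LYP-D3(BJ)/def2-SVP in the gas phase is 4.1 kcal/mol higher than counted from the separated molecules. The depth of the complex is no sharp number here: in a double-zeta basis close partners borrow each other's basis functions, and that lowers both the complex and the transition state by a few kcal/mol against the separated molecules.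

The level of theory is the next setting: on the geometries optimised at B3LYP-D3(BJ)/def2-SVP, the saddle point's and those of the minima on both sides, the barrier in electronic energy above the separated molecules in the gas phase comes to 22.3 kcal/mol at B3LYP-D3(BJ)/def2-SVP, 24.1 kcal/mol at M06-2X/6-31G(d), 20.0 kcal/mol at PBE0-D3(BJ)/def2-SVP, 23.3 kcal/mol at PBE0-D3(BJ)/def2-TZVP and 27.9 kcal/mol at ωB97M-V/def2-TZVP. Against the geometry's own level, going from B3LYP-D3(BJ)/def2-SVP to M06-2X/6-31G(d)//B3LYP-D3(BJ)/def2-SVP, in electronic energy in the gas phase, raises the barrier, counted from the separated molecules, by 1.8 kcal/mol. In the other direction, going from B3LYP-D3(BJ)/def2-SVP to PBE0-D3(BJ)/def2-SVP//B3LYP-D3(BJ)/def2-SVP, in electronic energy in the gas phase, lowers the barrier, counted from the separated molecules, by 2.2 kcal/mol.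

The medium remains. For acetonitrile, going from the gas phase to a conductor-like polarizable continuum model of acetonitrile at B3LYP-D3(BJ)/def2-SVP, in electronic energy, raises the barrier, counted from the separated molecules, by 1.7 kcal/mol, while going from the gas phase to the SMD (solvation model based on density) continuum model of acetonitrile at B3LYP-D3(BJ)/def2-SVP, in electronic energy, moves the barrier, counted from the separated molecules, by 0.9 kcal/mol, which counts as about the same. For toluene, going from the gas phase to a conductor-like polarizable continuum model of toluene at B3LYP-D3(BJ)/def2-SVP, in electronic energy, moves the barrier, counted from the separated molecules, by 0.9 kcal/mol, which counts as about the same, and going from the gas phase to the SMD (solvation model based on density) continuum model of toluene at B3LYP-D3(BJ)/def2-SVP, in electronic energy, moves the barrier, counted from the separated molecules, by 0.7 kcal/mol, which counts as about the same.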